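`C[C:3](=O)[C@@:7]1(C)[CH:6]=[CH:5][C:1](c2ccc(F)cc2)=[CH:9]1`

We have a five-membered carbon ring on the board. C7 is its one saturated carbon, and it bears a methyl group and an acetyl group whose carbonyl carbon is C3. Next to C7 stands C9, which carries one hydrogen and is double-bonded to C1. C1 bears the fluorophenyl group, and C5 and C6 complete the ring as the second double bond, with C6 joined to C7.

The reaction we want to think through is `C[C:3](=O)[C@@:7]1(C)[CH:6]=[CH:5][C:1](c2ccc(F)cc2)=[CH:9]1>>C[C:3](=O)[C@H:9]1[C:7](C)=[CH:6][CH:5]=[C:1]1c1ccc(F)cc1`.

The step drawn here, read from left to right, is a [1,5]-sigmatropic shift of an acyl group around a cyclopentadiene ring.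

Comparing the two drawings, the C3-C7 bond breaks and the C3-C9 bond forms. Around the ring, C7-C6 rises to a double bond, C1-C5 rises to a double bond, C9-C1 drops to a single bond and C5-C6 drops to a single bond. The methyl group stays on C7.

What should the climb cost? The forecaster reasoned that the carbonyl should assist the migrating carbon as it slides across the ring. It thought an acyl group would travel more easily than an alkyl group on the same ring. The forecaster judged that the methyl group on C7 would not raise the barrier much, and that the aryl group on C1 should be too remote to matter.

And the two ends of the step? The forecaster expected the product to lie below the reactant. It reasoned that the methyl group would end up on a more substituted double bond, and that the acetyl group would move from a quaternary to a tertiary carbon. It assumed the aryl conjugation at C1 would stay in place.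

Now the calculation. What follows is electronic energy at ωB97M-V/def2-TZVP on geometries from B3LYP-D3(BJ)/def2-SVP in the gas phase wherever nothing else is named, with each barrier counted from the reactant at its lowest located minimum.

The calculation gives a barrier of 28.4 kcal/mol in electronic energy above the reactant at its lowest located minimum at ωB97M-V/def2-TZVP//B3LYP-D3(BJ)/def2-SVP in the gas phase.

The blind forecast of 23.0 kcal/mol for the barrier in electronic energy above the reactant at its lowest located minimum at ωB97M-V/def2-TZVP//B3LYP-D3(BJ)/def2-SVP in the gas phase came out 5.4 kcal/mol too low.

The count has a second possible starting point, the minimum at the reactant end of the path. From there we read a barrier of 25.3 kcal/mol in electronic energy above the minimum at the reactant end of the path at ωB97M-V/def2-TZVP//B3LYP-D3(BJ)/def2-SVP in the gas phase.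

Next we keep the geometries and change the method.

With the saddle point and the minima on both sides kept as optimised at B3LYP-D3(BJ)/def2-SVP, the barrier in electronic energy above the reactant at its lowest located minimum in the gas phase comes to 25.1 kcal/mol at B3LYP-D3(BJ)/def2-SVP, 24.4 kcal/mol at PBE0-D3(BJ)/def2-TZVP, 27.3 kcal/mol at ωB97X-D/def2-SVP and 28.4 kcal/mol at ωB97M-V/def2-TZVP.

Two shifts belong on the board beside that.

Set against B3LYP-D3(BJ)/def2-SVP, PBE0-D3(BJ)/def2-TZVP//B3LYP-D3(BJ)/def2-SVP moves the barrier, counted from the reactant at its lowest located minimum, by 0.7 kcal/mol, which counts as about the same, both in electronic energy in the gas phase.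

Set against B3LYP-D3(BJ)/def2-SVP, ωB97X-D/def2-SVP//B3LYP-D3(BJ)/def2-SVP raises the barrier, counted from the reactant at its lowest located minimum, by 2.2 kcal/mol, both in electronic energy in the gas phase.

That leaves where the step leads.

The step has a reaction energy of -3.1 kcal/mol in electronic energy between the minima at the two ends of the path at ωB97M-V/def2-TZVP//B3LYP-D3(BJ)/def2-SVP in the gas phase.

We also write down a reaction energy of -5.2 kcal/mol in electronic energy between the minima at the two ends of the path at B3LYP-D3(BJ)/def2-SVP in the gas phase.

We also note a reaction energy of -4.3 kcal/mol in electronic energy between the separate, relaxed molecules of the two sides at ωB97M-V/def2-TZVP//B3LYP-D3(BJ)/def2-SVP in the gas phase.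

As for the two sides, the blind forecast of -4.0 kcal/mol for the reaction energy in electronic energy between the separate, relaxed molecules of the two sides at ωB97M-V/def2-TZVP//B3LYP-D3(BJ)/def2-SVP in the gas phase came out 0.3 kcal/mol too high, which counts as a hit.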